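In `C=[C:5]=[N:7]/[CH:8]=[CH:1]/C` a terminal methylene carbon is doubly bonded to C5, and C5 is doubly bonded to N7, so two cumulated double bonds end at nitrogen. N7 carries a propenyl chain: it is singly bonded to C8, C8 is doubly bonded to C1, and C1 bears a methyl group. In the product `C=[C:5]1[N:7]=[CH:8][CH:1]1C` the atoms C5, N7, C8 and C1 make up a four-membered ring. The methylene group stays outside the ring on C5, and the methyl group stays on C1, which now has four single bonds. Only one new bond is needed: C1-C5 forms. The drawn structures show the rest of the change around the ring. C8-C1 drops to a single bond, C8-N7 rises to a double bond, and N7-C5 drops to a single bond. The reacting atoms form a ring of four atoms at the transition state.

From the structures alone, the forecaster reasoned that the nitrogen lone pair could push electron density through C8 to C1, and that C5 would act as the receiving carbon of the cumulated unit. The forecaster expected this polar component to ease the ring closure. Against that, the forecaster thought that a small ring and the loss of the cumulated system should make the product the energetically poorer side. The forecaster inferred that the transition state would therefore be late. The forecaster also expected a single stage, with no intermediate on the way.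

Following the path calls for two conventions. On energies, what follows is electronic energy at B3LYP-D3(BJ)/def2-SVP in the gas phase wherever nothing else is named, with each barrier counted from the minimum at the reactant end of the path. On bonding, bond orders are Wiberg bond orders in the IAO basis. The quantity to watch is the distance between the methyl-bearing carbon and the central carbon of the cumulated unit. Near the reactant end, at 6% of the stretch of the path in which the bonds change the electronic energy at B3LYP-D3(BJ)/def2-SVP in the gas phase is 25.4 kcal/mol above the minimum at the reactant end of the path, with C1-C5 at 2.36 Å (bond order 0.13). Where does the top of the path lie? The calculation shows that the transition state comes at 47% of the stretch of the path in which the bonds change. On the position: the blind forecast that the transition state would be late does not hold: judged by how far the bond changes have come, the transition state is central. The height there comes out as a 38.7 kcal/mol barrier in electronic energy above the minimum at the reactant end of the path at B3LYP-D3(BJ)/def2-SVP in the gas phase. A single-point energy on the same geometries gives a 36.6 kcal/mol barrier in electronic energy above the minimum at the reactant end of the path at ωB97M-V/def2-TZVP//B3LYP-D3(BJ)/def2-SVP in the gas phase. On the height: the blind forecast of 31.0 kcal/mol for the barrier in electronic energy above the minimum at the reactant end of the path at B3LYP-D3(BJ)/def2-SVP in the gas phase came out 7.7 kcal/mol too low. Beyond the top the new ring bond is again the thing to look at, now on the product side. The calculation shows that at 72% of the stretch of the path in which the bonds change the electronic energy at B3LYP-D3(BJ)/def2-SVP in the gas phase is 31.2 kcal/mol above the minimum at the reactant end of the path, with C1-C5 at 1.87 Å (bond order 0.78). What remains is the shape of the path as a whole. On that question, the blind forecast that the path would run in one stage holds: along the path the bonds change in one stage.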